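In `[CH2:5]=[N+:6]=[N-:9]`, C5 carries two hydrogens and is double-bonded to the central nitrogen N6, while N9 at the other end of the chain carries no group at all. In `N#Cc1cccc([C:8]#[CH:7])c1`, C7 and C8 share the triple bond: C7 bears a hydrogen, and C8 bears the aryl ring, on which the cyano group stands meta to the alkyne. The chain has two ends, C5 and N9, and the triple bond has two ends, C7 and C8, and two orientations are possible.

The substituted carbon at nitrogen path forms C5-C7 and N9-C8 and leads to `N#Cc1cccc([C:8]2=[CH:7][CH2:5][N:6]=[N:9]2)c1`. The substituted carbon at carbon path forms C5-C8 and N9-C7 and leads to `N#Cc1cccc([C:8]2=[CH:7][N:9]=[N:6][CH2:5]2)c1`. Each product is a ring of five atoms in which C5 is a methylene carbon bonded to N6. On each path, C5-N6 drops to a single bond, and C7-C8 is drawn double in the product. The hydrogen-bearing C7 ends up next to C5 in one ring and next to N9 in the other, and the aryl-bearing C8 changes places with it.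

Which orientation has the lower barrier? From the structures alone, the forecaster reasoned that C5 would be the nucleophilic end of the dipole and N9 the electrophilic end. It expected the aryl ring with its cyano group to pull electron density out of the triple bond. The forecaster argued that the main interaction would then be between the filled orbital of the dipole and the empty orbital of the alkyne. The forecaster thought that the larger lobe of that empty orbital would sit on C7 because C8 would share its lobe with the ring. C5 should then bond to C7, and that would put N9 on C8. The forecaster argued that C5 with its two hydrogens would also sit best against the terminal C7, with the slim N9 against C8. The forecaster expected that the path joining C5 to C7 would have the lower barrier. The forecaster expected that a clear gap would separate the two barriers.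

What follows is electronic energy at ωB97M-V/def2-TZVP on geometries from B3LYP-D3(BJ)/def2-SVP in the gas phase wherever nothing else is named, with each barrier counted from the separated molecules. The blind forecast that the substituted carbon at nitrogen path would have the lower barrier holds: the barrier in electronic energy above the separated molecules at ωB97M-V/def2-TZVP//B3LYP-D3(BJ)/def2-SVP in the gas phase on the substituted carbon at carbon path, 17.0 kcal/mol, is higher than that on the substituted carbon at nitrogen path, 15.5 kcal/mol. Concerning the size of the difference, the blind forecast of 2.5 kcal/mol for the gap by which the substituted carbon at nitrogen path would lie below the other, both barriers taken in electronic energy above the separated molecules at ωB97M-V/def2-TZVP//B3LYP-D3(BJ)/def2-SVP in the gas phase, came out 1.0 kcal/mol too large, which counts as a hit.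

Two questions now apply to each saddle point: how long the forming bonds are, and how evenly they have come. In each of them the reacting atoms form a ring of five atoms. By bond order is meant the Wiberg bond order in the IAO basis, at B3LYP-D3(BJ)/def2-SVP. The optimised structure on the path joining C5 to C7 has 2.16 Å for C5-C7 and 2.54 Å for N9-C8 at the transition state of the substituted carbon at nitrogen path. At the transition state of the substituted carbon at nitrogen path, N9-C8 is less advanced than C5-C7. The rival orientation has 2.26 Å for C5-C8 and 2.28 Å for N9-C7 at the transition state of the substituted carbon at carbon path. At the transition state of the substituted carbon at carbon path, C5-C8 and N9-C7 are about equally far along. Along the reaction coordinate, the transition state is early in both paths.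

Placing the two saddle points side by side, the barrier in electronic energy above the separated molecules at ωB97M-V/def2-TZVP//B3LYP-D3(BJ)/def2-SVP in the gas phase of the substituted carbon at carbon path lies 1.5 kcal/mol above that of the substituted carbon at nitrogen path. The substituted carbon at nitrogen path is favoured over the substituted carbon at carbon path, of the paths computed.

Where do the two saddle points differ? For the progress of the forming bonds, the mean share of their change in bond order that the two forming bonds have made at the transition state of the substituted carbon at nitrogen path, 25%, and that at the transition state of the substituted carbon at carbon path, 27%, are about the same. For the balance between those two bonds, the synchronicity at the transition state of the substituted carbon at carbon path, 0.91, is larger than that at the transition state of the substituted carbon at nitrogen path, 0.66.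

The two rings at the end of the paths come next. The reaction energy in electronic energy between the separate, relaxed molecules of the two sides at ωB97M-V/def2-TZVP//B3LYP-D3(BJ)/def2-SVP in the gas phase on the substituted carbon at carbon path, -56.3 kcal/mol, is higher than that on the substituted carbon at nitrogen path, -58.3 kcal/mol. Finally, for the method that supplied the geometries, the barrier in electronic energy above the separated molecules at B3LYP-D3(BJ)/def2-SVP in the gas phase on the substituted carbon at nitrogen path, 11.5 kcal/mol, is lower than that on the substituted carbon at carbon path, 14.0 kcal/mol.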